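The drawn reaction is `CN([C@H]1CC2CCCC(=O)C=2CC1)C[C:7]#[CH:9].C1C([N:2]=[N+:6]=[N-:4])CCCC1>>[n:2]1([cH:9][c:7](CN(C)[C@H]2CC3=C(CC2)C(CCC3)=O)[n:4][n:6]1)C1CCCCC1`. The substrate carries a terminal alkyne: C7 bears the methylene group that runs to the tertiary amine nitrogen, and C9 bears the terminal hydrogen. The amine nitrogen also holds a methyl group and a ring carbon of the bicyclic ketone. In the cyclohexyl azide, N2 is bonded to the cyclohexyl ring, N6 is the central nitrogen with a positive formal charge, and N4 is the terminal nitrogen with a negative formal charge. Two bonds form, C9-N2 and C7-N4, and the product is a triazole ring that carries the cyclohexyl group on N2 and the methylene group on C7. The reaction is a cycloaddition of an azide to a terminal alkyne that gives the 1,4-triazole.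

The forecaster saw the structures, the bonds that change, the method and what was asked, and no number. The forecaster judged that neither partner was activated. It reasoned that the alkyne was essentially unpolarised, with a weak inductive pull from the nitrogen. The forecaster assumed that the distant bicyclic ketone played no electronic role. The forecaster argued that the cost of bending azide and alkyne from linearity would set the barrier. The forecaster expected a barrier typical of simple alkyl azides with terminal alkynes. It reasoned that the attraction between the weakly bound partners would add slightly to that barrier. The forecaster reasoned that N2 carried the larger orbital coefficient in the azide's highest occupied orbital. It reasoned that N2 would attack the unhindered terminal carbon C9, so C9-N2 should be the shorter bond at the saddle point. The forecaster thought that N4 would approach the substituted carbon C7, and that C7-N4 should be the longer bond.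

The structures and energies are those of a neural network potential named OrbMol v2. The potential was built to copy ωB97M-V with def2-TZVPD. Energies and geometries both include a correction from a small network taught on similar steps at the potential's target DFT level. The scale is gas-phase electronic energy, from the complex of both partners. The calculation arrives at a 24.6 kcal/mol barrier. The blind forecast of 23.0 kcal/mol for the barrier came out 1.6 kcal/mol too low. The step as drawn has a -70.0 kcal/mol reaction energy between the path's two minima. Only one starting arrangement and conformer of the partners was followed.

Next come the bonds themselves. GFN2-xTB supplied the Wiberg bond orders and the charges. The alkyne and azide bonds appear with a bond order of 2.56 for C9-C7 in the transition state, a bond order of 1.50 for N2-N6 and a bond order of 2.02 for N6-N4. Between the reacting atoms stand a bond order of 0.25 for C9-N2 and a bond order of 0.29 for C7-N4. The triazole ring of the product holds C9-N2 at 1.35 Å at the product end of the path and C7-N4 at 1.36 Å at the path's end. Set against those lengths, the optimised structure shows C9-N2 measuring 2.16 Å at the transition state. The guess of 2.12 Å for C9-N2 ended up 0.04 Å too short. The other new bond appears as C7-N4 at 2.09 Å at the saddle. The guess of 2.22 Å for C7-N4 was 0.13 Å too long. The guess that C9-N2 would be the shorter of the two new bonds at the saddle did not hold.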